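Two molecules are the common start of this case: `[CH2:5]=[N+:8]=[N-:2]`, a three-atom chain in which the terminal carbon C5 is joined to the central nitrogen N8 and N8 to the terminal nitrogen N2, and the alkyne `Fc1cc(F)cc([C:1]#[CH:3])c1`, whose triple bond C1-C3 carries a difluorophenyl ring on C1 and a hydrogen on C3. The chain has two ends and the alkyne has two carbons, so the ends can meet the carbons in two ways.

The substituted carbon at carbon path is drawn as `[CH2:5]=[N+:8]=[N-:2].Fc1cc(F)cc([C:1]#[CH:3])c1>>Fc1cc(F)cc([C:1]2=[CH:3][N:2]=[N:8][CH2:5]2)c1`. Here C5-C1 forms and N2-C3 forms. The substituted carbon at nitrogen path is drawn as `[CH2:5]=[N+:8]=[N-:2].Fc1cc(F)cc([C:1]#[CH:3])c1>>Fc1cc(F)cc([C:1]2=[CH:3][CH2:5][N:8]=[N:2]2)c1`. Here C5-C3 forms and N2-C1 forms. The ring-bearing carbon C1 thus ends up bonded to carbon in the one product and to nitrogen in the other, and that difference gives the two paths their names.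

Two bonds form on each path and none breaks as drawn; every atom of both molecules stays in the product. Each product holds a five-membered ring, running through C1, C3, N2, N8 and C5 in the one case and through C1, C3, C5, N8 and N2 in the other. In both drawings C5-N8 drops to a single bond, and C1-C3 goes from a triple to a double bond.

Which path comes to the smaller barrier, and by how much? Do the two products differ in energy? And what separates the two transition states, given that the same kinds of bond are being made on both paths?

In both paths the reacting atoms form a ring of five atoms at the transition state. For all that concerns bonds and atoms from here on, the bond orders are of Wiberg's kind, in the IAO basis and the charges are IAO charges, at B3LYP-D3(BJ)/def2-SVP. How far along its path does each saddle point stand? The transition state is early in both paths.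

Now the heights of the two barriers. The level is ωB97M-V/def2-TZVP//B3LYP-D3(BJ)/def2-SVP in the gas phase and the energies are given in electronic energy, unless something else is named; a barrier is counted from the separated molecules. Set against each other, the two paths compare like this: going from the substituted carbon at carbon path to the substituted carbon at nitrogen path lowers the barrier in electronic energy above the separated molecules at ωB97M-V/def2-TZVP//B3LYP-D3(BJ)/def2-SVP in the gas phase by 1.3 kcal/mol, from 16.8 kcal/mol to 15.5 kcal/mol. On these barriers, the substituted carbon at nitrogen path is favoured over the substituted carbon at carbon path, of the paths computed.

The products are the next question: how do the two reaction energies compare? The reaction energy in electronic energy between the separate, relaxed molecules of the two sides at ωB97M-V/def2-TZVP//B3LYP-D3(BJ)/def2-SVP in the gas phase on the substituted carbon at carbon path, -56.7 kcal/mol, is higher than that on the substituted carbon at nitrogen path, -58.3 kcal/mol.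

Back to the transition states, and to the forming bonds of each in turn. One path makes C5-C1 and N2-C3. Does either of the pair stand out? At the transition state of the substituted carbon at carbon path, C5-C1 and N2-C3 are about equally far along. The rival path makes C5-C3 and N2-C1. At the transition state of the substituted carbon at nitrogen path, C5-C3 is further along than N2-C1. How does that look when each pair is put into a single number? The synchronicity at the transition state of the substituted carbon at nitrogen path, 0.66, is smaller than that at the transition state of the substituted carbon at carbon path, 0.92.

Turning to the chain ends C5 and N2, the two paths are about the same in the mean share of their change in bond order that the two forming bonds have made, the charge on C5 and the charge on N2, all at the transition state. The alkyne carbons remain, and C1 bears the ring on both paths. One saddle point shows C1 with a charge of -0.06 e at the transition state of the substituted carbon at carbon path and C3 with a charge of -0.23 e. The rival saddle point shows C3 with a charge of -0.22 e at the transition state of the substituted carbon at nitrogen path and C1 with a charge of -0.07 e.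

The two barriers have a second reading, from the method that supplied the geometries. The barrier in electronic energy above the separated molecules at B3LYP-D3(BJ)/def2-SVP in the gas phase on the substituted carbon at carbon path, 14.0 kcal/mol, is higher than that on the substituted carbon at nitrogen path, 11.6 kcal/mol.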